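Let us start at the reactant end of the path, with the ring just as we draw it on the board. The reaction is `O=[N+]([O-])[C:9]1=[C:3](Cl)[CH2:6][N:4]=[N:5][CH2:1]1>>O=[N+]([O-])[C:9]([C:3](Cl)=[CH2:6])=[CH2:1].[N:4]#[N:5]`. The step drawn here, read from left to right, is a retro-Diels-Alder loss of dinitrogen from a 3,6-dihydropyridazine to a diene.

Look at the reactant, `O=[N+]([O-])[C:9]1=[C:3](Cl)[CH2:6][N:4]=[N:5][CH2:1]1`. The ring has six atoms, four carbons and two nitrogens. C9 carries the nitro group and C3 carries the chlorine, and these two carbons share the ring's carbon-carbon double bond. C6 and C1 are methylene carbons, each with two hydrogens. C6 is bonded to N4 and C1 is bonded to N5, and the two nitrogens share a double bond.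

Now we read across the arrow. The carbon part, `[CH2:6]=[C:3](Cl)[C:9](=[CH2:1])[N+](=O)[O-]`, is an open chain of four carbons, C6, C3, C9 and C1 in that order, with the chlorine still on C3 and the nitro group still on C9. The other product is `[N:4]#[N:5]`. Two bonds break: C6-N4 and C1-N5. N5-N4 rises to a triple bond. C6-C3 rises to a double bond, and so does C9-C1, while C3-C9 drops to a single bond.

That leaves us with open questions. Where along the path does the transition state lie? How high is the barrier? In how many stages do the bonds change? And where does the product end stand relative to the reactant end?

We want numbers for all of this, and two conventions go on the board. Bond orders are Wiberg bond orders in the IAO basis. What follows is electronic energy at B3LYP-D3(BJ)/def2-SVP in the gas phase wherever nothing else is named, with each barrier counted from the minimum at the reactant end of the path.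

Our eyes go to the two carbon-nitrogen bonds that have to break, near the start of the stretch in which they change. At 1% of the stretch of the path in which the bonds change the electronic energy at B3LYP-D3(BJ)/def2-SVP in the gas phase is 2.4 kcal/mol above the minimum at the reactant end of the path, with C6-N4 at 1.58 Å (bond order 0.88), C1-N5 at 1.53 Å (0.91).

Next we look for the top of the climb. The transition state lies at 31% of the stretch of the path in which the bonds change, and judged by how far the bond changes have come, the transition state is early.

How high is that top? The calculation gives a barrier of 9.7 kcal/mol in electronic energy above the minimum at the reactant end of the path at B3LYP-D3(BJ)/def2-SVP in the gas phase. Right beside it stands a barrier of 12.2 kcal/mol in electronic energy above the minimum at the reactant end of the path at ωB97M-V/def2-TZVP//B3LYP-D3(BJ)/def2-SVP in the gas phase.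

Now the question of stages. Along the path the bonds change in one stage.

We move on beyond the transition state and ask what remains of the two carbon-nitrogen links that hold the nitrogen pair to the carbon chain. At 74% of the stretch of the path in which the bonds change the electronic energy at B3LYP-D3(BJ)/def2-SVP in the gas phase is 8.8 kcal/mol below the minimum at the reactant end of the path, with C6-N4 at 2.33 Å (bond order 0.11), C1-N5 at 2.22 Å (0.14). The point at 74% of that stretch is not the path's end: its energy stands 24.4 kcal/mol above the minimum at the product end of the path. The step has a -33.2 kcal/mol reaction energy in electronic energy between the minima at the two ends of the path at B3LYP-D3(BJ)/def2-SVP in the gas phase. On the same geometries the more reliable ωB97M-V/def2-TZVP gives this step a reaction energy of -39.2 kcal/mol.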